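A nitro group and a methoxymethyl group share one carbon of a seven-membered ring in the reaction `CO[CH2:5][C:6]1([N+:8](=[O:4])[O-:3])CCCCCC1>>CO[CH:5]=[C:6]1CCCCCC1.[N:8](=[O:4])[OH:3]`. The step drawn here, read from left to right, is a five-centre loss of nitrous acid from a nitroalkane. The reacting carbons are neighbours. C6 is the ring carbon; it carries N8 of the nitro group, C5 and two ring methylene carbons, and no hydrogen. C5 is the methylene carbon of the side chain, bonded to the methoxy oxygen, to C6 and to two hydrogens, of which H5 is the one that reacts. On the nitro group, N8 bears the formal positive charge, O3 bears the formal negative charge, and O4 is drawn with a double bond to N8. Two bonds break: H5-C5 and C6-N8. H5 passes from C5 to O3, where the new H5-O3 bond forms. C5-C6 rises to a double bond. The alkene `CO[CH:5]=[C:6]1CCCCCC1` has the methoxy group and one hydrogen on C5. The nitrous acid `[O:4]=[N:8][OH:3]` is uncharged as drawn, with N8 double-bonded to O4 and singly bonded to O3, and O3 bears the former H5. The level is B3LYP-D3(BJ)/def2-SVP throughout, and the kind of energy is electronic; every barrier is taken from the reactant at its lowest located minimum; the structures are the gas-phase ones throughout, and a solvent model is laid on them in single-point calculations. This step's barrier is 42.1 kcal/mol in a conductor-like polarizable continuum model of acetonitrile and 42.4 kcal/mol in the SMD (solvation model based on density) continuum model of acetonitrile; the shift with the change of model is +0.3 kcal/mol. With 74 steps of this class counted, eight of ten shifts lie from +0.1 kcal/mol to +0.7 kcal/mol, around a median of +0.4 kcal/mol; this step, itself counted, lies within that span. Where a further step of this class comes in, the barrier in the conductor-like model of acetonitrile plus 0.4 kcal/mol serves as the estimate of the one in the SMD model of acetonitrile; the margin that goes with the estimate is 0.3 kcal/mol, the farthest that the span runs from its median; the margin tells how well the one model's barrier can stand in for the other's, nothing on either model's accuracy; at 0.3 kcal/mol the margin is over half of the median's 0.4 kcal/mol: the rule says which way the barrier shifts rather than how far. For the step at hand, 42.1 kcal/mol plus 0.4 kcal/mol gives 42.5 kcal/mol; the barrier computed in the SMD model of acetonitrile is 42.4 kcal/mol; the gap, 0.1 kcal/mol, lies inside the margin; without the 0.4 kcal/mol of the rule the gap is 0.3 kcal/mol.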